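The two reactants are `C=[C-:3][NH+:5]=[CH2:8]` and `C[C@@H:2]1N[CH2:9]1`. In the open-chain partner, C3 carries a formal negative charge. It bears a terminal methylene group through a double bond on one side and is bonded to N5 on the other. N5 carries one hydrogen and a formal positive charge and is drawn with a double bond to the methylene carbon C8. The other partner is a three-membered ring made of C2, C9 and a nitrogen with one hydrogen. C2 is a stereocentre with a methyl group, and C9 is an unsubstituted methylene carbon.

The product is `C=[C:3]1[NH:5][CH2:8][CH2:9]N[CH:2]1C`, a six-membered ring with two nitrogen atoms, a methylene group outside the ring on C3 and the methyl group still on C2. Comparing both sides of the equation shows what has to happen. C2-C3 forms and C9-C8 forms, while the ring bond C2-C9 breaks. The ring nitrogen stays bonded to both C2 and C9. In the product it stands between these two atoms in the six-membered ring, and N5 stands between C3 and C8. In the drawn structures C8-N5 drops to a single bond.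

Several things remain open. Does the path pass through an intermediate? Where on it does the transition state lie? How far has each of the three carbon-carbon bonds come there, and how high is the barrier?

Two conventions are needed for the answers: by bond order is meant the Wiberg bond order in the IAO basis, and energies are given in electronic energy at B3LYP-D3(BJ)/def2-SVP in the gas phase, unless something else is named, and a barrier is counted from the complex of the two partners. On the shape of the path, the path runs in one stage.

The place to inspect next is the top of the energy profile, where the opening ring bond can be set beside the two contacts between the partners. In the calculation, at 28% of the stretch of the path in which the bonds change the electronic energy at B3LYP-D3(BJ)/def2-SVP in the gas phase is 42.2 kcal/mol above the complex of the two partners, with C2-C3 at 2.13 Å (bond order 0.38), C9-C8 at 2.60 Å (0.28), C2-C9 at 1.84 Å (0.59). This point is the saddle point itself: the transition state lies at 28% of the stretch of the path in which the bonds change. Judged by how far the bond changes have come, the transition state is early. For the two bonds that share C2, at the transition state, C2-C9 and C2-C3 are about equally far along.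

The height of this point is a 42.2 kcal/mol barrier in electronic energy above the complex of the two partners at B3LYP-D3(BJ)/def2-SVP in the gas phase. A single-point energy on the same geometry yields a 45.8 kcal/mol barrier in electronic energy above the complex of the two partners at ωB97M-V/def2-TZVP//B3LYP-D3(BJ)/def2-SVP in the gas phase.

Beyond the saddle point the question is what is left of the three-membered ring and how close C8 and C9 stand as the six-membered ring closes. On the product side, at 76% of the stretch of the path in which the bonds change the electronic energy at B3LYP-D3(BJ)/def2-SVP in the gas phase is 15.6 kcal/mol below the complex of the two partners, with C2-C3 at 1.71 Å (bond order 0.92), C9-C8 at 2.30 Å (0.74), C2-C9 at 2.27 Å (0.03).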